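`CO/[CH:1]=[CH:8]/[CH:7]=[CH:3]/C.FC(F)(F)[CH:2]=[O:6]>>CO[C@@H:1]1[CH:8]=[CH:7][C@H:3](C)[O:6][C@H:2]1C(F)(F)F`

`C/[CH:3]=[CH:7]/[CH:8]=[CH:1]/C=O.FC(F)(F)[CH:2]=[O:6]>>C[C@@H:3]1[CH:7]=[CH:8][C@H:1](C=O)[C@@H:2](C(F)(F)F)[O:6]1`

One class holds both reactions shown: taken from left to right as drawn, either one is a hetero-Diels-Alder reaction of a diene with a heterodienophile.

A single group separates the two reactions: C1 of the diene bears a methoxy group in the methoxy member and a formyl group in the formyl member. On the left-hand side of each stand two molecules. One is the open-chain diene, the carbon run C1, C8, C7, C3 with double bonds C1-C8 and C7-C3 and a methyl group on C3. The other is an aldehyde whose carbon C2 carries a trifluoromethyl group and a double bond to O6. On the right-hand side of each stands one molecule, a six-membered ring of C1, C8, C7, C3, O6 and C2. Two bonds are new in both members: C1-C2 forms between the diene and the aldehyde, and C3-O6 forms at the other end of the diene. The double bonds C1-C8, C7-C3 and C2-O6 are gone, each drops to a single bond, and C8-C7 rises to a double bond. The changed group sits on an atom whose bonds change: on the left-hand side it stands on C1, an end of the diene, and on the right-hand side it stands on that atom as a ring carbon bonded to C2 and C8.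

A difference of 1.0 kcal/mol or less is too close to call; above that, the lower reaction energy is the more negative or less positive one; the reaction energies compared are electronic ones, from the single level B3LYP-D3(BJ)/def2-SVP; the same structures, those optimised in the gas phase, are used in both media; right-hand side less left-hand side, taken between the separate, relaxed molecules of the two sides: that is either member's reaction energy.

Taken in the gas phase, the reaction energy is -29.1 kcal/mol in the methoxy member's case and -27.5 kcal/mol in the formyl member's; the two differ by 1.6 kcal/mol, with the methoxy member the lower.

The reaction energies in a conductor-like polarizable continuum model of acetonitrile are -27.1 kcal/mol (the methoxy member) and -24.5 kcal/mol (the formyl member); the difference comes to 2.6 kcal/mol, and the lower value belongs to the methoxy member.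

The formyl member's reaction energy less the methoxy member's equals the energy of an exchange on paper, in which the formyl member's reaction runs forwards and the methoxy member's backwards.

The step from the gas phase to the conductor-like model of acetonitrile changes the reaction energy of the methoxy member by +2.0 kcal/mol and that of the formyl member by +3.0 kcal/mol: the difference goes from +1.6 kcal/mol to +2.6 kcal/mol, a change of 1.0 kcal/mol.

In this class, where 479 pairs of 470 reactions are counted, a pair's difference changes by a median of 0.6 kcal/mol, against 2.1 kcal/mol for a reaction energy alone, both as sizes; in eight pairs out of ten the change is 1.3 kcal/mol or less; a lower member is named in the gas phase in 337 pairs; in the conductor-like model of acetonitrile that member stays lower in 318, gives way in 1, and the call is too close in 18; that count includes this pair.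

On a further pair from this class, estimate the difference in the conductor-like model of acetonitrile by the one in the gas phase; eight times out of ten the two lie within 1.3 kcal/mol; of the 337 ranked pairs the ranking survives in 318; single reaction energies are shifted at least twice as much, 2.1 kcal/mol against 0.6 kcal/mol in the median; what is measured is the change of medium, not the error of the continuum model.

For this pair the rule is off by 1.0 kcal/mol, a miss within the 1.3 kcal/mol that covers eight pairs in ten; in the gas phase as in the conductor-like model of acetonitrile, the lower reaction energy belongs to the methoxy member.

How often such an estimate holds was counted on some computed cases of the class; for further cases it may hold less often.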